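`C[N:8]1[C:9](=[O:4])[C:1](=[O:3])[CH:10]=[C:5]1c1ccco1`

N8-C9 and C9-C1 are the two bonds to break in `C[N:8]1[C:9](=[O:4])[C:1](=[O:3])[CH:10]=[C:5]1c1ccco1>>C/[N:8]=[C:5](\c1ccco1)[CH:10]=[C:1]=[O:3].[C-:9]#[O+:4]`, and no new connection appears between atoms. As drawn, from left to right, this step is a loss of carbon monoxide from a pyrrole-2,3-dione to an imidoylketene. The reactant is a five-membered ring with N8, C9, C1, C10 and C5 in that order. N8 carries a methyl group. C9 and C1 are neighbouring carbonyl carbons, with O4 on C9 and O3 on C1. C10 bears the one ring hydrogen and is double-bonded to C5, and C5 carries a furan ring. The diatomic product is C9 with O4: C9-O4 rises to a triple bond, with a formal negative charge on C9 and a formal positive charge on O4. The other product is an open chain. In it, N8-C5 rises to a double bond, C10-C5 drops to a single bond, and C1-C10 rises to a double bond, which gives the ketene unit of C10, C1 and O3. N8 ends with two neighbours, the methyl carbon and C5. A solvent model enters by single points alone, on the geometries optimised in the gas phase; every barrier is taken from the reactant at its lowest located minimum; all barriers rest on electronic energies from B3LYP-D3(BJ)/def2-SVP. The barrier of this step is 52.4 kcal/mol in a conductor-like polarizable continuum model of acetonitrile, 54.0 kcal/mol in the SMD (solvation model based on density) continuum model of acetonitrile, a shift of +1.6 kcal/mol with the change of model. Across the 245 steps counted in this class, the shift of the barrier has +1.6 kcal/mol as its median and +1.3 kcal/mol to +1.9 kcal/mol as the span of eight in ten; this step, itself counted, lies within that span. Where a further step of this class comes in, the barrier in the conductor-like model of acetonitrile plus 1.6 kcal/mol serves as the estimate of the one in the SMD model of acetonitrile; the margin on that is 0.3 kcal/mol (so far does the span reach from its median); what the margin covers is the shift's spread among the counted steps, not a model's error. Put to this step, the rule gives 52.4 kcal/mol plus 1.6 kcal/mol, or 54.0 kcal/mol: to the tenth the barrier computed in the SMD model of acetonitrile; without the 1.6 kcal/mol of the rule the gap is 1.6 kcal/mol.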